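The forecaster had the drawn structures, the bonds that change, the level of theory, the medium and the question put to it; it had no number of the calculation. The structures are these: `CC[C@H](C(=O)NS(C)(=O)=O)N1C(=O)/C(=C\c2o[c:2](-c3ccc(Cl)c(Cl)c3)[cH:7][cH:1]2)NC1=S.[CH3:5]>>CC[C@H](C(=O)NS(C)(=O)=O)N1C(=O)/C(=C\C2=[CH:1][C@@H:7]([CH3:5])[C:2](c3ccc(Cl)c(Cl)c3)O2)NC1=S` We ran OrbMol v2, a neural network potential.

The substrate carries a furan ring with a dichlorophenyl group on C2. C7 is the ring carbon next to C2 and bears hydrogen, and C1 is the ring carbon on its other side. The carbon of the methyl radical is C5. C7-C5 forms and C7-C2 drops to a single bond. In the product C7 bears the methyl group, and C2 stands as the radical carbon, joined to the ring oxygen and the dichlorophenyl group.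

Read left to right, it is an addition of a small carbon radical to a carbon of a five-membered aromatic ring.

The forecaster reasoned that giving up the furan ring's aromatic system would cost less than for a benzene ring. It reasoned that the strong new carbon-carbon bond and the delocalised radical would make the step clearly exothermic. The forecaster reasoned that the spin at C2 would be shared with the aryl ring and the oxygen lone pair. It reasoned that the methyl radical was nearly neutral in polarity and that polar effects would be small. It expected an early transition state. It also expected the loss of translational and rotational entropy to add to the free energy barrier. The forecaster concluded with a single free energy barrier from these considerations. The forecaster reasoned that the forming bond should be long at an early transition state. It expected the partial loss of the ring's aromatic system to keep that bond from being especially long. The forecaster concluded with one value for C7-C5.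

For the energies, the measure is free energy (Grimme, 1 M) in the gas phase, the zero the separated molecules, save where noted.

The calculation arrives at a barrier of 17.0 kcal/mol. Only one starting conformer was followed. The blind forecast of 16.0 kcal/mol for the barrier turned out 1.0 kcal/mol too low, which counts as a hit. Next comes a reaction energy of -10.8 kcal/mol between the separate, relaxed molecules of the two sides. For this class the separated reactants are raised by four tenths of a kcal/mol to match DFT.

Now the geometry. The two ring bonds at C7 appear as C7-C2 measuring 1.36 Å at the reactant end of the path and C1-C7 measuring 1.42 Å. The optimised product has C7-C5 measuring 1.54 Å at the product end of the path, with C7-C2 measuring 1.50 Å and C1-C7 measuring 1.51 Å. The picture between these two has C7-C2 measuring 1.39 Å at the transition state and C1-C7 measuring 1.44 Å. Alongside them stands C7-C5 measuring 2.23 Å. The forecast of 2.27 Å for C7-C5 turned out 0.04 Å too long, which counts as a hit. The potential was trained on ωB97M-V/def2-TZVPD.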